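In `C[n:3]1[n:2][n:6][c:4](-c2ccccc2-c2ccc(Cl)cc2)[n:5]1>>C[N-:3][N+:5]#[C:4]c1ccccc1-c1ccc(Cl)cc1.[N:2]#[N:6]`, a methyl group sits on N3 and a substituted phenyl ring sits on C4. The step drawn here, read from left to right, is a loss of dinitrogen from a 2-substituted tetrazole to a nitrile imine.

The reactant, `C[n:3]1[n:2][n:6][c:4](-c2ccccc2-c2ccc(Cl)cc2)[n:5]1`, holds a five-membered ring of four nitrogen atoms and one carbon atom. The phenyl ring on C4 bears a second benzene ring at the ortho position, and that second ring carries a chlorine atom para to the bond between the two rings. In a Kekulé drawing of the reactant, N2-N6 and C4-N5 are the two double bonds of the ring, and no atom carries a formal charge.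

Two bonds break, C4-N6 and N3-N2, and these are the two bonds that tie N2 and N6 to the rest of the ring. The drawing shows no new bond between atoms that were unbonded in the reactant. Of the four ring nitrogen atoms, N2 and N6 leave as `[N:2]#[N:6]`, dinitrogen, in which N2-N6 is drawn as a triple bond. N3 and N5 remain with C4 in the other product, `C[N-:3][N+:5]#[C:4]c1ccccc1-c1ccc(Cl)cc1`, which is an open chain at these three atoms. In this product, C4-N5 is drawn as a triple bond, N5 bears a formal positive charge and N3 bears a formal negative charge.

A single level serves throughout, B3LYP-D3(BJ)/def2-SVP in the gas phase, for geometries and harmonic frequencies too; in this class one molecule becomes two; each reaction energy is the difference between the separate, relaxed molecules of the two sides: what the product side has, less what the reactant side has. This step has an electronic reaction energy of 24.2 kcal/mol; with zero-point energy it stands at 19.0 kcal/mol: a correction of -5.2 kcal/mol. The correction is a change in zero-point energy, the energy that every vibration keeps even at absolute zero: one molecule ends as two, so some vibrations have turned into free motion, and the product side holds less zero-point energy. Over all 8,144 computed steps in which one molecule becomes two, whatever their class, none larger than 24 non-hydrogen atoms, the correction has a median of -3.8 kcal/mol, and four in five lie between -5.0 kcal/mol and -2.4 kcal/mol; so a step of no known class is estimated by its electronic reaction energy less 3.8 kcal/mol, with 1.4 kcal/mol as the margin. For the 274 steps counted in this class alone the correction has a median of -5.2 kcal/mol and spans -5.4 kcal/mol to -4.8 kcal/mol in four cases of five; the step told here stands inside that range. The reaction energy with zero-point energy of a further step of this class is estimated by its electronic reaction energy less 5.2 kcal/mol, the margin being 0.4 kcal/mol, that range's farthest reach from its median; the two margins come from how far the corrections scatter; the error of the level itself is in neither. Here the rule by the count of molecules yields 20.4 kcal/mol and the calculation 19.0 kcal/mol: a gap of 1.4 kcal/mol, inside that rule's margin of 1.4 kcal/mol. The class's rule on this step: 24.2 kcal/mol less 5.2 kcal/mol gives 19.0 kcal/mol, which is the computed value to the tenth; on this step the class's rule is the closer of the two.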